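`[CuH:1]<-1<-2(<-[P](c3c([P]1(C)C)cccc3)(C)C)<-[CH:3](CNC(C(N([C@H](C)c1ccccc1)C(=O)c1cccnc1)(C)C)=O)=[CH2:4]2`

Next to the copper atom Cu1 you find two phosphorus atoms, the hydrogen H1, and the alkene carbons C3 and C4, which the metal holds side-on: `[CuH:1]<-1<-2(<-[P](c3c([P]1(C)C)cccc3)(C)C)<-[CH:3](CNC(C(N([C@H](C)c1ccccc1)C(=O)c1cccnc1)(C)C)=O)=[CH2:4]2>>[Cu:1]<-1(<-[P](C)(C)c2c(cccc2)[P]1(C)C)[CH2:4][CH2:3]CNC(=O)C(C)(C)N([C@H](C)c1ccccc1)C(=O)c1cccnc1`. In the starting complex Cu1 bears bis(dimethylphosphino)benzene. You can trace this chelate yourself: the phosphorus atoms, the ring carbons between them and Cu1 form a five-membered ring, and each phosphorus carries its methyl groups. What about the alkene? C4 bears hydrogens alone, and C3 carries a long chain with two amide groups that ends in aromatic rings and a stereocentre. Now compare the two sides of the step and ask what has happened. The change drawn is an insertion of an alkene into a copper-hydrogen bond that leaves copper on the end carbon. Which atoms take part? As the drawing has it, C3-H1 forms, and Cu1-H1 and Cu1-C3 break. In the end structure, Cu1 is bonded to C4 alone of the alkene carbons, and both phosphorus atoms stay on Cu1.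

The drawing also leaves questions open. Which end of the alkene takes H1? The direction of addition was set by the drawing and not found by the calculation, and the direction that puts Cu1 on C3 is not part of this account. The chain holds amide carbonyl groups and a nitrogen-bearing aromatic ring as well; does the hydride go to the alkene before these? Whether the hydride would take another group of the molecule first was not examined. What spin state do you work in? The complex was computed as a singlet at all three points. The neural network potential OrbMol v2 provided the coordinates and energies; the potential was trained to reproduce ωB97M-V/def2-TZVPD, and geometries and energies carry a correction from a small network, which learned at that level from related steps but from none that leave copper on the end carbon.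

Now walk the three points, taking the bonds to copper first. Cu1-H1 moves from 1.58 Å before the step to 1.60 Å at the transition state, and Cu1-C3 passes from 2.15 Å before the step to 2.12 Å in the transition structure. What of the alkene itself? C3-C4 is 1.36 Å before the step and 1.43 Å at the saddle. And the bond being made? C3-H1 is 1.63 Å in the transition state. And after the step? Bond lengths at the end are not given, as too few were checked.

What does the passage cost? Counting starts at the starting minimum, with gas-phase electronic energy. The path runs through a saddle point 9.9 kcal/mol above the start. The path was traced from one initial conformer. And where does it finish? The end lies 8.1 kcal/mol below the start, which leaves a return barrier of 18.0 kcal/mol. The electronic energies include no zero-point energy, while a hydrogen moves in this step.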